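The forecaster had the drawn structures and the changing bonds in view, along with the level and the medium, and it had no number of the calculation. The reaction as drawn is `C[CH:5]=[N+:4]=[N-:9].CN(C)C(=O)C[C:7]#[CH:2]>>CN(C)C(=O)C[C:7]1=[CH:2][N:9]=[N:4][C@H:5]1C`. As drawn, from left to right, this step is a 1,3-dipolar cycloaddition of a diazo compound to an alkyne. Partner A is `C[CH:5]=[N+:4]=[N-:9]`, which bears N4, C5 and N9, and partner B is `[CH:2]#[C:7]CC(=O)N(C)C`, which bears C2 and C7. In partner A, C5 bears a methyl group and one hydrogen and is doubly bonded to N4, which carries a formal positive charge; the terminal atom N9 carries a formal negative charge. In partner B, the terminal carbon C2 is triply bonded to C7, and C7 bears a methylene group linked to the carbonyl of a dimethylamide group. Two bonds form, C5-C7 and N9-C2, and they close a ring of five atoms in the product: C5, C7, C2, N9 and N4. In that ring C5-N4 drops to a single bond, and C7-C2 is drawn as a double bond.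

The forecaster expected the high-lying orbitals of partner A to keep the barrier down. It reasoned that the methylene would insulate the amide carbonyl from the triple bond. The forecaster concluded that partner B should behave like a simple alkyl-substituted terminal alkyne. The forecaster reasoned that joining the two substituted ends C5 and C7 would push the barrier up. From these arguments one figure for the barrier in electronic energy was expected. The forecaster reasoned that the methyl group would make C5 the more nucleophilic end of partner A. It expected both new contacts to be long at the transition state, with N9-C2 the longer of the two. The forecaster argued that a strongly exothermic ring closure should bring the transition state early.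

For what follows, unless the sentence names something else, read every energy as electronic energy at ωB97M-V/def2-TZVP on geometries from B3LYP-D3(BJ)/def2-SVP in the gas phase and every barrier as measured from the separated molecules. The calculation assigns the step a reaction energy of -60.2 kcal/mol at ωB97M-V/def2-TZVP//B3LYP-D3(BJ)/def2-SVP in the gas phase, in electronic energy, between the separate, relaxed molecules of the two sides. To reach the saddle point, the two partners must change shape. The electronic distortion energy of partner A at B3LYP-D3(BJ)/def2-SVP in the gas phase, 16.0 kcal/mol, is larger than that of partner B, 11.1 kcal/mol. Set against that distortion stands an electronic interaction energy of -19.0 kcal/mol between the two distorted partners at the transition state at B3LYP-D3(BJ)/def2-SVP in the gas phase. A continuum medium enters next: going from the gas phase to the SMD (solvation model based on density) continuum model of toluene at B3LYP-D3(BJ)/def2-SVP, in electronic energy, raises the barrier, counted from the separated molecules, by 1.7 kcal/mol. For the second medium, going from the gas phase to the SMD (solvation model based on density) continuum model of acetonitrile at B3LYP-D3(BJ)/def2-SVP, in electronic energy, raises the barrier, counted from the separated molecules, by 2.8 kcal/mol. For the height of the barrier itself, keeping the structures of the saddle point and of the minima on both sides as B3LYP-D3(BJ)/def2-SVP gave them, the barrier in electronic energy above the separated molecules in the gas phase is 8.0 kcal/mol at B3LYP-D3(BJ)/def2-SVP, 6.6 kcal/mol at B3LYP-D3(BJ)/6-31G(d), 11.4 kcal/mol at M06-2X/6-311+G(d,p), 13.4 kcal/mol at M06-2X/def2-TZVP and 12.0 kcal/mol at ωB97M-V/def2-TZVP. The blind forecast of 15.0 kcal/mol for the barrier in electronic energy above the separated molecules at ωB97M-V/def2-TZVP//B3LYP-D3(BJ)/def2-SVP in the gas phase turned out 3.0 kcal/mol too high.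

The geometry of the saddle point comes next, where the reacting atoms form a ring of five atoms. The path has a single stage, and the saddle point has a single imaginary frequency of 458i cm-1. Of the stretching of the two forming bonds in the imaginary mode, C5-C7 makes up 63%, and of the stretching of the two forming bonds in the imaginary mode, N9-C2 makes up 37%. The optimised structure has C5-C7 measuring 2.27 Å at the transition state. The forecast of 2.30 Å for C5-C7 turned out 0.03 Å too long, which counts as a hit. The other forming contact appears with N9-C2 measuring 2.31 Å. The forecast of 2.50 Å for N9-C2 turned out 0.19 Å too long. At the close of the path, the ring has C5-C7 measuring 1.50 Å at the product end of the path and N9-C2 measuring 1.43 Å.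

How far have the bonds come at the saddle point? By bond order is meant the Wiberg bond order in the IAO basis, by charge the IAO charge, at B3LYP-D3(BJ)/def2-SVP. Between the two molecules, partner A has given up 0.12 e of charge at the transition state, and partner B has taken up 0.12 e of charge at the transition state. The bonds already present in the partners show a bond order of 1.31 for C5-N4 at the transition state, a bond order of 2.56 for C7-C2 and a bond order of 2.28 for N4-N9. The bond order of C5-C7 at the transition state, 0.29, and that of N9-C2, 0.26, are about the same. C5-C7 has covered 29% of the way to its product bond order at the transition state, and N9-C2 has covered 24% of the way to its product bond order. The two forming bonds have made 27% of their change in bond order on average. On the place of the saddle point along the path, the blind forecast that the transition state would be early holds: the saddle point is early.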